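`O=[C:10]1[O:1][C@H:8]2[CH:2]=[CH:3][C@:5]1(F)[CH:4]=[C:9]2c1cccs1`

Question: starting from the drawn structures, which bonds does this step break, and what stands at the atoms that carry them?

Fluorine stands on C5, hydrogen on C8, and a thiophene ring on C9, next to C8, in the step `O=[C:10]1[O:1][C@H:8]2[CH:2]=[CH:3][C@:5]1(F)[CH:4]=[C:9]2c1cccs1>>O=[C:10]=[O:1].F[c:5]1[cH:3][cH:2][cH:8][c:9](-c2cccs2)[cH:4]1`. The step drawn here, read from left to right, is a retro-Diels-Alder loss of carbon dioxide from the bicyclic adduct of a 2-pyrone and an alkyne.

The reactant is one molecule in which C5 and C8 are the two bridgeheads. Its ester group spans them: the carbonyl carbon C10 is bonded to C5, and the ester oxygen O1 is bonded to C8. The other two links between C5 and C8 are carbon pairs, C3-C2 and C4-C9, each drawn as a double bond. Two bonds break: C5-C10 and C8-O1. The step makes no bond between two atoms that were unbonded in the reactant.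

The product side holds two molecules. One is carbon dioxide, `O=[C:10]=[O:1]`, made of C10, O1 and the carbonyl oxygen, and O1-C10 rises to a double bond. The other is `F[c:5]1[cH:3][cH:2][cH:8][c:9](-c2cccs2)[cH:4]1`, a benzene ring of the six carbons C5, C3, C2, C8, C9 and C4, with C4 standing between the carbon that bears fluorine and the carbon that bears the thiophene ring. C5-C3, C5-C4, C2-C8 and C8-C9 are drawn single in the reactant and are ring bonds of the benzene on the product side. C3-C2 and C4-C9, drawn double in the reactant, are ring bonds there as well.

Throughout this class one molecule becomes two; for both reaction energies the reactant side's energy is taken off the product side's: a difference between the separate, relaxed molecules of the two sides; everything here is at B3LYP-D3(BJ)/def2-SVP in the gas phase, the geometries and harmonic frequencies too. The correction of this step is -1.7 kcal/mol: its reaction energy is -50.5 kcal/mol in electronic energy and -52.2 kcal/mol with zero-point energy. Every vibration keeps some energy even at absolute zero, its zero-point energy; where one molecule splits, some of its vibrations turn into translation and rotation of the two parts, which takes from the product side's zero-point energy. Taking every class together, over 8,144 computed steps in which one molecule becomes two, none larger than 24 non-hydrogen atoms, the corrections have their median at -3.8 kcal/mol; -5.0 kcal/mol to -2.4 kcal/mol holds four in five; where no class is known, take 3.8 kcal/mol off the electronic reaction energy and keep a margin of 1.4 kcal/mol. Narrowed to this class (367 counted steps) the median correction is -2.1 kcal/mol and four in five fall between -2.4 kcal/mol and -1.6 kcal/mol; this step lies inside that range. On a further step of the class the estimate of the reaction energy with zero-point energy is its electronic reaction energy less 2.1 kcal/mol, give or take 0.5 kcal/mol (how far that range reaches from its median); neither margin says how accurate a reaction energy is at this level: each measures the spread of the correction. On this step, by the count of molecules alone, -50.5 kcal/mol less 3.8 kcal/mol gives -54.3 kcal/mol, 2.1 kcal/mol from the computed -52.2 kcal/mol: outside the count's margin of 1.4 kcal/mol. Worked with the class's median, -50.5 kcal/mol less 2.1 kcal/mol comes to -52.6 kcal/mol, 0.4 kcal/mol from the computed -52.2 kcal/mol, inside the class's margin of 0.5 kcal/mol; on this step the class's rule is the closer of the two.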